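In the reaction `CC[C:2]([N-:3][N+:4]#[C:5]C)=[C:8](C)[CH3:1]>>CC/[C:2](=[N:3]/[N:4]=[CH:5]/C)[C:8](C)=[CH2:1]`, a methyl group sits on C5, and C8, next to the reacting methyl carbon C1, carries another methyl group.

As drawn, from left to right, this step is a [1,6] shift of hydrogen from a methyl group, cis to the dipole on the far carbon of the vinyl group, to the nitrile carbon of an N-vinyl nitrile imine, giving an azine. This shift is one of two rival steps of this nitrile imine, and this calculation does not show it to beat the other, ring closure to a 4H-pyrazole.

The reactant has a formal positive charge on N4 and a formal negative charge on N3, and N4 is triple-bonded to C5. N3 is bonded to the vinyl carbon C2, which bears an ethyl group and is double-bonded to C8. The atoms C1, C8, C2, N3, N4 and C5 make up an open chain, with the migrating hydrogen H1 on one end and the nitrile carbon on the other. The H1-C1 bond breaks and the H1-C5 bond forms. In the azine `[CH2:1]=[C:8](C)/[C:2](CC)=[N:3]\[N:4]=[CH:5]\C`, C1-C8 and C2-N3 are new double bonds, C8-C2 is a single bond and N4-C5 is a double bond. C1 is now a methylene end, C5 bears the former H1 and its methyl group, and the formal charges are gone.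

Electronic energies in the gas phase, barriers from the reactant at its lowest located minimum; both levels on geometries from B3LYP-D3(BJ)/def2-SVP. Between M06-2X/def2-TZVP and ωB97M-V/def2-TZVP this step's barrier moves by -1.9 kcal/mol: from 26.5 kcal/mol to 24.6 kcal/mol. Computed alike, 99 steps of its class show a median move of -1.9 kcal/mol; the middle eight tenths reach from -3.8 kcal/mol to -1.4 kcal/mol: this step lies inside that span. The ωB97M-V/def2-TZVP barrier of a next step computed alike is estimated from its M06-2X/def2-TZVP barrier by adding the class's median, and 1.9 kcal/mol is the allowance: eight of ten or more of the counted steps lay inside. This step's own barriers, 26.5 kcal/mol at M06-2X/def2-TZVP and 24.6 kcal/mol at ωB97M-V/def2-TZVP, differ by 1.9 kcal/mol; the sum comes to 24.6 kcal/mol with the median, 0.0 kcal/mol away: within the allowance. The 99 steps counted do not include this step.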